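`C[SiH2:5][CH2:9]/[CH:4]=[CH:8]/c1ccc(F)cc1>>C[SiH2:5][C@H:8](c1ccc(F)cc1)[CH:4]=[CH2:9]`

`C[SiH2:5][CH2:9]/[CH:4]=[CH:8]/C#N>>C[SiH2:5][C@H:8](C#N)[CH:4]=[CH2:9]`

Each of the two reactions drawn here, read from left to right, is a 1,3-silyl shift of an allylsilane.

In both reactants the silicon atom Si5 carries one methyl group and two hydrogens, and the methylene carbon C9 links it to the alkene carbons C4 and C8. Each reactant is thus an allylsilane with silicon on the saturated end of the three-carbon chain C9, C4, C8. The bond changes are the same in both reactions: Si5-C8 forms and Si5-C9 breaks, so silicon passes from one end of the chain to the other. In the same step C9-C4 rises to a double bond and C4-C8 drops to a single bond. The one group that differs stands directly on C8, an atom that gains a bond to silicon. The 4-fluorophenyl member has there a benzene ring with fluorine opposite its point of attachment, and the cyano member has a cyano group. Each product is an isomer of its reactant, with C4 and C9 now forming a terminal vinyl group on C8. In each product C8 holds four different substituents: Si5, one hydrogen, C4 and the varied group.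

At 1.0 kcal/mol or less a gap counts as too close to call; either member's barrier starts from the reactant at its lowest located minimum; the energies at both levels rest on the geometries optimised at B3LYP-D3(BJ)/def2-SVP; all barriers here are electronic energies in the gas phase. For the 4-fluorophenyl member the barrier at B3LYP-D3(BJ)/def2-SVP is 47.9 kcal/mol, for the cyano member it is 46.1 kcal/mol: the cyano member has the lower one, by 1.8 kcal/mol. The 4-fluorophenyl member comes to a barrier of 46.6 kcal/mol at B3LYP-D3(BJ)/def2-TZVP, the cyano member to one of 44.8 kcal/mol, a gap of 1.8 kcal/mol with the cyano member as the lower. The barriers move by -1.3 kcal/mol for the 4-fluorophenyl member and by -1.3 kcal/mol for the cyano member between B3LYP-D3(BJ)/def2-SVP and B3LYP-D3(BJ)/def2-TZVP; the gap, the cyano member's barrier less the 4-fluorophenyl member's, stays at -1.8 kcal/mol: no move, to the tenth. Taking the counted pairs of the class together, 245 pairs of 186 reactions, by size, the median move is 1.3 kcal/mol for a barrier and 0.1 kcal/mol for a gap, and eight gaps of ten move by 0.4 kcal/mol or less; counted over the 158 pairs whose gap is called at B3LYP-D3(BJ)/def2-SVP: the same order at B3LYP-D3(BJ)/def2-TZVP in 149, the other order in none, too close to call in 9; this pair is among those counted. For a further pair of this class, take the gap at B3LYP-D3(BJ)/def2-SVP as the estimate of the gap at B3LYP-D3(BJ)/def2-TZVP, usually to within 0.4 kcal/mol; the barriers themselves move at least twice as far: 1.3 kcal/mol in the median against 0.1 kcal/mol; these numbers are on the change of level alone, not on how true either level is. Here the gap moves by 0.0 kcal/mol and so lies within the 0.4 kcal/mol that eight of ten keep; the pair's order holds: the cyano member has the lower barrier at B3LYP-D3(BJ)/def2-SVP and at B3LYP-D3(BJ)/def2-TZVP.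

How often such an estimate holds was counted on some computed cases of the class; for further cases it may hold less often.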